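`O=C(C(F)(F)F)[C:3]1=[CH:4][C@@H:6](c2ccccc2)[N:7]=[N:1][CH2:8]1`

C6-N7 and C8-N1 are the bonds to watch in `O=C(C(F)(F)F)[C:3]1=[CH:4][C@@H:6](c2ccccc2)[N:7]=[N:1][CH2:8]1>>O=C(C(F)(F)F)[C:3](/[CH:4]=[CH:6]\c1ccccc1)=[CH2:8].[N:7]#[N:1]`. The step drawn here, read from left to right, is a retro-Diels-Alder loss of dinitrogen from a 3,6-dihydropyridazine to a diene.

What stands on the left? The reactant is one molecule, built on a six-membered ring with two nitrogen atoms side by side. C3 and C4 share the ring's carbon-carbon double bond, and N1 and N7 share its nitrogen-nitrogen double bond. C6 links C4 to N7, and C8 links C3 to N1.

What do the ring carbons carry? C3 bears a carbonyl group, and the carbonyl carbon bears a trifluoromethyl group. C4 has one hydrogen. C6 has one hydrogen and a phenyl ring, and it is a stereocentre. C8 is a methylene carbon.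

What stands on the right? There are two molecules. One is dinitrogen, made of N1 and N7 alone. The other is an open-chain diene that runs from the methylene end at C8 through C3 and C4 to C6, which carries the phenyl ring. Across C4-C6 the drawing places C3 and the phenyl ring on the same side.

Which bonds are gone and which are new? C6-N7 breaks and C8-N1 breaks, and with both gone the ring is open. No pair of atoms that was apart on the left is joined on the right.

How do the remaining ring bonds change? C4-C6 rises to a double bond and C3-C8 rises to a double bond. C3-C4 drops to a single bond, and N1-N7 rises to a triple bond. The stereocentre at C6 is gone on the right.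

The comparison is of electronic energies in the gas phase; the geometries come from B3LYP-D3(BJ)/def2-SVP and stay the same at both levels; by reaction energy is meant the difference between the separate, relaxed molecules of the two sides. At B3LYP-D3(BJ)/def2-SVP this step's reaction energy is -27.6 kcal/mol; at ωB97M-V/def2-TZVP it is -33.6 kcal/mol; the shift is -6.0 kcal/mol. In this class, with 345 steps counted, the median shift is -5.0 kcal/mol, with eight of ten between -6.5 kcal/mol and -3.4 kcal/mol; this step, one of those counted, lies inside that span. Given a further step of the class, its reaction energy at B3LYP-D3(BJ)/def2-SVP less 5.0 kcal/mol stands for the one at ωB97M-V/def2-TZVP, give or take 1.6 kcal/mol (how far that span reaches from its median); the margin tells how well the one level can stand in for the other in this class, not how accurate either is. On this step: -27.6 kcal/mol less 5.0 kcal/mol gives -32.6 kcal/mol; the value computed at ωB97M-V/def2-TZVP is -33.6 kcal/mol; the two values lie 1.0 kcal/mol apart, inside the margin.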